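`[CH2:6]=[O+:5][O-:7].CC(C)(C)[CH:9]=[CH2:2]>>CC(C)(C)[CH:9]1[CH2:6][O:5][O:7][CH2:2]1`

`[CH2:6]=[O+:5][O-:7].FC(F)(F)c1cccc([CH:9]=[CH2:2])c1>>FC(F)(F)c1cccc([CH:9]2[CH2:6][O:5][O:7][CH2:2]2)c1`

One class holds both reactions shown: taken from left to right as drawn, either one is a 1,3-dipolar cycloaddition of a carbonyl oxide to an alkene.

One swap separates the two structures: the group on C9 is tert-butyl in the tert-butyl member and 3-(trifluoromethyl)phenyl in the 3-(trifluoromethyl)phenyl member. Left-hand side, both members: the carbonyl oxide `[CH2:6]=[O+:5][O-:7]`, with the methylene carbon C6 doubly bonded to O5 and O7 singly bonded to O5. O5 carries the formal positive charge, O7 the formal negative one. Beside it stands the alkene, `CC(C)(C)[CH:9]=[CH2:2]` in the tert-butyl member and `FC(F)(F)c1cccc([CH:9]=[CH2:2])c1` in the 3-(trifluoromethyl)phenyl member: C2 is the methylene end, C9 the carbon with the group. Right-hand side: one neutral molecule, `CC(C)(C)[CH:9]1[CH2:6][O:5][O:7][CH2:2]1` for the tert-butyl member and `FC(F)(F)c1cccc([CH:9]2[CH2:6][O:5][O:7][CH2:2]2)c1` for the 3-(trifluoromethyl)phenyl member. Each of these has a five-membered ring of three carbons and two adjacent oxygens.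

Bond changes, the same in both members: C6-C9 and O7-C2 are the new bonds. C6-O5 drops to a single bond, and so does C9-C2. Both formal charges are gone. The ring runs C9, C6, O5, O7, C2 and closes back on C9.

The changed group sits directly on C9, an atom whose bonds change: on an alkene carbon on the left-hand side, on a ring carbon on the right-hand side. In the tert-butyl member, the atom attached to C9 is the quaternary carbon of the group. In the 3-(trifluoromethyl)phenyl member, it is a carbon of the benzene ring, and the trifluoromethyl group stands further off, meta to C9 on that ring.

Reactants and products keep the structures optimised at B3LYP-D3(BJ)/def2-SVP, at whichever level their energy is computed; a reaction energy is, for both members, the difference between the separate, relaxed molecules of the two sides, left-hand side subtracted from right-hand side; which member has the lower, that is the more negative, reaction energy is said only for differences above 1.0 kcal/mol; only the level changes; the reaction energies stay electronic and in the gas phase. The reaction energies at B3LYP/def2-SVP are -61.1 kcal/mol (the tert-butyl member) and -59.7 kcal/mol (the 3-(trifluoromethyl)phenyl member), so that the tert-butyl member lies 1.4 kcal/mol lower. The tert-butyl member's reaction energy at B3LYP-D3(BJ)/def2-SVP amounts to -66.7 kcal/mol, the 3-(trifluoromethyl)phenyl member's to -64.6 kcal/mol: the tert-butyl member is lower in reaction energy by 2.1 kcal/mol. Subtracting the tert-butyl member's reaction energy from the 3-(trifluoromethyl)phenyl member's gives the energy of a formal exchange: the 3-(trifluoromethyl)phenyl member's reaction forwards, the tert-butyl member's backwards. The tert-butyl member's reaction energy shifts by -5.6 kcal/mol between B3LYP/def2-SVP and B3LYP-D3(BJ)/def2-SVP; the 3-(trifluoromethyl)phenyl member's shifts by -4.9 kcal/mol; the difference reads +1.4 kcal/mol at B3LYP/def2-SVP and +2.1 kcal/mol at B3LYP-D3(BJ)/def2-SVP and so changes by 0.7 kcal/mol. In this class, where 196 pairs of 175 reactions are counted, a pair's difference changes by a median of 0.3 kcal/mol, against 5.0 kcal/mol for a reaction energy alone, both as sizes; in eight pairs out of ten the change is 0.7 kcal/mol or less; a lower member can be named at B3LYP/def2-SVP in 127 pairs: at B3LYP-D3(BJ)/def2-SVP the same member is lower in 123, the other in none, and the call is too close in 4; this pair was itself counted for the class. For a pair of the class that was not counted, take the difference as it stands at B3LYP/def2-SVP and use that value at B3LYP-D3(BJ)/def2-SVP: eight pairs out of ten stay within 0.7 kcal/mol; the ranking is kept in 123 of 127 ranked pairs; a difference changes by 0.3 kcal/mol in the median, a reaction energy on its own shifts by 5.0 kcal/mol: at least twice as much; the counts compare one setting with the other and give no verdict on either level. In this pair the difference changes by 0.7 kcal/mol, within the rule's 0.7 kcal/mol; at B3LYP/def2-SVP as at B3LYP-D3(BJ)/def2-SVP, the lower reaction energy belongs to the tert-butyl member.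

How often such an estimate holds was counted on some computed cases of the class; for further cases it may hold less often.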